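Two bonds have to be broken in `O=[S:10]1(=O)[CH2:6][CH:8]=[CH:5][C:7](c2cccc(C(F)(F)F)c2)=[CH:4][CH2:9]1>>O=[S:10]=O.FC(F)(F)c1cccc(/[C:7](=[CH:5]/[CH:8]=[CH2:6])[CH:4]=[CH2:9])c1`: C6-S10 and C9-S10. The drawing makes no new bond between atoms that stand apart in the reactant. Both broken bonds join S10 to a methylene carbon of the ring. The step drawn here, read from left to right, is a cheletropic loss of sulfur dioxide from a 2,7-dihydrothiepine 1,1-dioxide to a hexa-1,3,5-triene whose middle double bond is cis along the chain.

The reactant is a seven-membered ring in which S10 stands between C6 and C9, and C7 carries the aryl ring with its trifluoromethyl group. Once S10 has left with its two oxygen atoms, the six carbons remain as an open chain, running C9, C4, C7, C5, C8, C6. In the drawing, C6-C8, C5-C7 and C4-C9 each rise to a double bond, while C8-C5 and C7-C4 each drop to a single bond.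

The saddle point and the minima on both sides were optimised at B3LYP-D3(BJ)/def2-SVP, and every other level named below is a single point on those geometries. Only the energies are new at each of those levels, and the structures remain those of the optimisation. How far does the barrier of this one saddle point differ from level to level? How high does it stand at each of them, and what reaction energy goes with it?

For the energies, the level is B3LYP-D3(BJ)/def2-SVP in the gas phase and the energies are given in electronic energy, unless something else is named; a barrier is counted from the reactant at its lowest located minimum. Each shift below starts from the geometry's own level. On those geometries, in electronic energy in the gas phase, the change from B3LYP-D3(BJ)/def2-SVP to M06-2X/6-31G(d)//B3LYP-D3(BJ)/def2-SVP raises the barrier, counted from the reactant at its lowest located minimum, by 12.1 kcal/mol. Next, with the basis set of the optimisation kept, in electronic energy in the gas phase, the change from B3LYP-D3(BJ)/def2-SVP to PBE0-D3(BJ)/def2-SVP//B3LYP-D3(BJ)/def2-SVP raises the barrier, counted from the reactant at its lowest located minimum, by 8.7 kcal/mol. Staying with that functional and taking its second basis set, in electronic energy in the gas phase, the change from B3LYP-D3(BJ)/def2-SVP to PBE0-D3(BJ)/def2-TZVP//B3LYP-D3(BJ)/def2-SVP raises the barrier, counted from the reactant at its lowest located minimum, by 13.9 kcal/mol. Finally, back on the basis set of the optimisation, in electronic energy in the gas phase, the change from B3LYP-D3(BJ)/def2-SVP to ωB97X-D/def2-SVP//B3LYP-D3(BJ)/def2-SVP raises the barrier, counted from the reactant at its lowest located minimum, by 10.6 kcal/mol.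

Now the barriers themselves, in the same order of levels. In the calculation, the barrier in electronic energy above the reactant at its lowest located minimum in the gas phase, always with the saddle point and the minima on both sides as optimised at B3LYP-D3(BJ)/def2-SVP, comes to 20.2 kcal/mol at B3LYP-D3(BJ)/def2-SVP, 32.3 kcal/mol at M06-2X/6-31G(d), 28.9 kcal/mol at PBE0-D3(BJ)/def2-SVP, 34.1 kcal/mol at PBE0-D3(BJ)/def2-TZVP and 30.8 kcal/mol at ωB97X-D/def2-SVP.

There remain the two sides of the step, the ring on one side, sulfur dioxide and the triene on the other. The calculation assigns the step a reaction energy of 13.3 kcal/mol in electronic energy between the separate, relaxed molecules of the two sides at B3LYP-D3(BJ)/def2-SVP in the gas phase. The single points, in the same order as before, give a reaction energy of 20.9 kcal/mol in electronic energy between the separate, relaxed molecules of the two sides at M06-2X/6-31G(d)//B3LYP-D3(BJ)/def2-SVP in the gas phase and a reaction energy of 24.4 kcal/mol in electronic energy between the separate, relaxed molecules of the two sides at PBE0-D3(BJ)/def2-SVP//B3LYP-D3(BJ)/def2-SVP in the gas phase. Then come a reaction energy of 28.5 kcal/mol in electronic energy between the separate, relaxed molecules of the two sides at PBE0-D3(BJ)/def2-TZVP//B3LYP-D3(BJ)/def2-SVP in the gas phase and a reaction energy of 17.2 kcal/mol in electronic energy between the separate, relaxed molecules of the two sides at ωB97X-D/def2-SVP//B3LYP-D3(BJ)/def2-SVP in the gas phase. Outside that comparison, ωB97M-V/def2-TZVP, which benchmarks usually find more accurate, gives this step a reaction energy of +21.2 kcal/mol on the same geometries.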